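The left side of `COC(OC)[C@H:2]1[CH2:6][CH:1]=[N:3]1>>COC(OC)/[CH:2]=[N:3]\[CH:1]=[CH2:6]` is a four-membered ring with a single substituent, a carbon bearing two methoxy groups. That side chain sits on C2. One neighbour of C2 is the methylene carbon C6, and the other is N3, which holds the double bond to C1. C1 carries only a hydrogen. On the right stands an open chain: the methoxy-bearing carbon is still on C2, C2 and N3 are doubly bonded, and C1 and C6 form a methylene end.

C6-C2 breaks, so the ring opens. N3-C2 rises to a double bond, C6-C1 rises to a double bond, and C1-N3 drops to a single bond. The step drawn here, read from left to right, is a four-electron ring opening of a 1-azetine.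

How high does the saddle point lie on the way from ring to chain? And how much does that figure depend on the level of theory? The saddle point and the minima on both sides were optimised at B3LYP-D3(BJ)/def2-SVP in the gas phase, and every other level here is a single point on those geometries. Unless something else is named, an energy here is an electronic energy at B3LYP-D3(BJ)/def2-SVP in the gas phase, and a barrier is counted from the reactant at its lowest located minimum.

For the level of the geometry itself, the calculation arrives at a barrier in electronic energy above the reactant at its lowest located minimum at B3LYP-D3(BJ)/def2-SVP in the gas phase that comes to 38.8 kcal/mol. The first single point yields a barrier in electronic energy above the reactant at its lowest located minimum at B3LYP/def2-SVP//B3LYP-D3(BJ)/def2-SVP in the gas phase that comes to 39.1 kcal/mol. The second brings a barrier in electronic energy above the reactant at its lowest located minimum at PBE0-D3(BJ)/def2-TZVP//B3LYP-D3(BJ)/def2-SVP in the gas phase that comes to 40.1 kcal/mol. The third brings a barrier in electronic energy above the reactant at its lowest located minimum at ωB97M-V/def2-TZVP//B3LYP-D3(BJ)/def2-SVP in the gas phase that comes to 41.1 kcal/mol.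

Now the balance between the two sides of the drawing. Does the open chain lie below the ring or above it? The level of the geometry returns a reaction energy of -2.7 kcal/mol in electronic energy between the separate, relaxed molecules of the two sides at B3LYP-D3(BJ)/def2-SVP in the gas phase. The first single point returns a reaction energy of -2.7 kcal/mol in electronic energy between the separate, relaxed molecules of the two sides at B3LYP/def2-SVP//B3LYP-D3(BJ)/def2-SVP in the gas phase. The second comes out with a reaction energy of 1.1 kcal/mol in electronic energy between the separate, relaxed molecules of the two sides at PBE0-D3(BJ)/def2-TZVP//B3LYP-D3(BJ)/def2-SVP in the gas phase. The third comes out with a reaction energy of 1.3 kcal/mol in electronic energy between the separate, relaxed molecules of the two sides at ωB97M-V/def2-TZVP//B3LYP-D3(BJ)/def2-SVP in the gas phase.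

Back to the barrier, taking the single points in the same order. What does each one change against the level of the geometry? Going from B3LYP-D3(BJ)/def2-SVP to B3LYP/def2-SVP//B3LYP-D3(BJ)/def2-SVP, in electronic energy in the gas phase, moves the barrier, counted from the reactant at its lowest located minimum, by 0.3 kcal/mol, which counts as about the same. Next comes the second single point: going from B3LYP-D3(BJ)/def2-SVP to PBE0-D3(BJ)/def2-TZVP//B3LYP-D3(BJ)/def2-SVP, in electronic energy in the gas phase, raises the barrier, counted from the reactant at its lowest located minimum, by 1.2 kcal/mol. The third remains: going from B3LYP-D3(BJ)/def2-SVP to ωB97M-V/def2-TZVP//B3LYP-D3(BJ)/def2-SVP, in electronic energy in the gas phase, raises the barrier, counted from the reactant at its lowest located minimum, by 2.3 kcal/mol.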